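Notes to self on the methyl transfer from acetamide to propanal. What the forecaster could see: the two reactants `O=[C:4]([NH2:6])[CH3:2]` and `CC[CH:1]=[O:9]`, the two products `O=[C:4]=[NH:6]` and `CC[CH:1]([OH:9])[CH3:2]`, the list of bonds that change, and the method. What it could not see: any number from the calculation, be it a length, a bond order or an energy.

Reading the drawn structures myself. C2 is the methyl carbon on the amide carbon C4, and H6 sits on the amide nitrogen N6. In the aldehyde, C1 carries the double bond to O9. Between the reactants and the products, C1-C2 forms and O9-H6 forms, while C2-C4 breaks and N6-H6 breaks. C4-N6 rises to a double bond, and C1-O9 drops to a single bond. The six reacting atoms C1, C2, C4, N6, H6 and O9 make up a six-membered ring at the saddle point.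

Now the forecast. The forecaster reasoned that the methyl shift would be the costly part of the step. It reasoned that a methyl group has no lone pair and no pi system to support a bridging position, so that both carbon-carbon contacts of C2 should be stretched and weak at the transition state. The forecaster thought that the hydrogen transfer from nitrogen to oxygen would be the easier part, but that it would add to the cost of the ring. From this it expected a barrier above what hydrogen transfers through a ring would usually need. The forecaster judged the two sides to be close in energy and pictured the methyl shift as a symmetric carbon-to-carbon move, so that the transition state should be central. For the same reason it expected the breaking and the forming carbon-carbon distance to come out alike, with the forming one guessed as the slightly longer of the two.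

Bond orders (Wiberg, IAO basis) and IAO charges are ours, at B3LYP-D3(BJ)/def2-SVP on the geometries of the RGD1 data set. The saddle point and the energies are that set's own: electronic energies at B3LYP-D3/TZVP in the gas phase, each side as the set optimised it, each molecule on its own. The set assigned the saddle point to this reaction with a trained classifier, and it reports no path followed from it at a DFT level.

Geometry comes before energy in these notes. For the new carbon-carbon contact, the optimised saddle point has C1-C2 at 2.09 Å at the transition state. The forecast of 2.18 Å for C1-C2 came out 0.09 Å too long, which counts as a hit. On the other side of the methyl carbon, the same structure shows C2-C4 at 1.98 Å. As for that distance, the forecast of 2.10 Å for C2-C4 came out 0.12 Å too long, which counts as a hit. The hydrogen sits between its two partners with O9-H6 at 1.08 Å and N6-H6 at 1.46 Å.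

Next, how far each bond has changed in this one picture. For the carbon pair: C1-C2 stands at 47% of its change in bond order, and C2-C4 stands at 55% of its change in bond order. For the hydrogen pair: O9-H6 stands at 65% of its change in bond order, and N6-H6 stands at 67% of its change in bond order. Worth noting for later: at the transition state, C1-C2 is less advanced than O9-H6, and at the transition state, N6-H6 is further along than C1-C2. The two bonds that only change order stand at a C4-N6 bond order of 1.58 at the transition state and a C1-O9 bond order of 1.29. Averaged over the set, the four forming and breaking bonds have made 58% of their change in bond order on average. On where the saddle point lies between the two sides, the blind forecast that the transition state would be central holds: the saddle point is central.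

Energies to finish. The products stand against the reactants with a 4.8 kcal/mol reaction energy. At this level, with each molecule on its own, that is more uphill than the forecaster's guess of two sides close in energy. For the way back, the data set has a 68.8 kcal/mol reverse barrier above the separate products. In the forward direction the calculation gives a barrier above the separate reactants that comes to 73.6 kcal/mol. Regarding this height, the blind forecast of 62.0 kcal/mol for the barrier came out 11.6 kcal/mol too low.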